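The bonds to watch in `CCOC(=O)C[C:1]#[CH:5].C1CO[BH:9]O1>>CCOC(=O)C/[CH:1]=[CH:5]/[B:9]1OCCO1` are three: C5-B9 forms, C1-H9 forms and B9-H9 breaks. Look at where that puts each atom. B9 starts with H9 on it and two ring oxygens beside it. C5 is the terminal alkyne carbon and still carries its own hydrogen, while C1 is the inner carbon, joined to the methylene group next to the ester group. On the right, B9 sits on C5, the former H9 sits on C1, and the two carbons are drawn with a double bond between them.

The step drawn here, read from left to right, is a hydroboration of an alkyne by a free monomeric borane, boron and hydrogen adding to one side over four centres.

What do you have to ask now? How high does this step climb? And when someone tells you "the barrier", which number are you hearing, given that one saddle point can be quoted in several ways? Start from a fixed convention. Here the level is ωB97M-V/def2-TZVP//B3LYP-D3(BJ)/def2-SVP in the gas phase, energies are told in electronic energy and a barrier is measured from the separated molecules, save where something else is named. For this saddle point the calculation finds a 32.3 kcal/mol barrier above the separated molecules, in electronic energy at ωB97M-V/def2-TZVP//B3LYP-D3(BJ)/def2-SVP in the gas phase.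

Now walk through the kinds of energy, one at a time, and keep the saddle point fixed. Zero-point energy is the vibrational energy that a molecule keeps even in its lowest vibrational state. What happens once you include it? The step then stands at a 32.6 kcal/mol barrier above the separated molecules, in electronic energy with zero-point energy at ωB97M-V/def2-TZVP//B3LYP-D3(BJ)/def2-SVP in the gas phase. Now take the level of the geometries: at B3LYP-D3(BJ)/def2-SVP in the gas phase, electronic energy with zero-point energy in place of electronic energy moves the barrier, counted from the separated molecules, by 0.3 kcal/mol: the two values count as about the same.

Next, enthalpy: where does the barrier stand now? The step shows a 31.9 kcal/mol barrier above the separated molecules, in enthalpy at ωB97M-V/def2-TZVP//B3LYP-D3(BJ)/def2-SVP in the gas phase. Again at the level of the geometries, at B3LYP-D3(BJ)/def2-SVP in the gas phase, enthalpy in place of electronic energy moves the barrier, counted from the separated molecules, by 0.4 kcal/mol: the two values count as about the same.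

And free energy? It gives the step a 45.6 kcal/mol barrier above the separated molecules, in free energy (harmonic, 1 atm) at ωB97M-V/def2-TZVP//B3LYP-D3(BJ)/def2-SVP in the gas phase. The same comparison runs like this: at B3LYP-D3(BJ)/def2-SVP in the gas phase, free energy (harmonic, 1 atm) in place of electronic energy raises the barrier, counted from the separated molecules, by 13.3 kcal/mol. What does another treatment of the low modes do? You get a 45.9 kcal/mol barrier above the separated molecules, in free energy (low modes after Grimme, 1 atm) at ωB97M-V/def2-TZVP//B3LYP-D3(BJ)/def2-SVP in the gas phase. Then the standard state. The harmonic treatment gives a 43.7 kcal/mol barrier above the separated molecules, in free energy (harmonic, 1 M) at ωB97M-V/def2-TZVP//B3LYP-D3(BJ)/def2-SVP in the gas phase, and the low-mode treatment gives a 44.0 kcal/mol barrier above the separated molecules, in free energy (low modes after Grimme, 1 M) at ωB97M-V/def2-TZVP//B3LYP-D3(BJ)/def2-SVP in the gas phase.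

Now hold the geometries and swap the level of theory. How does the barrier look across the levels? The barrier in electronic energy above the separated molecules in the gas phase, always with the saddle point and the minima on both sides as optimised at B3LYP-D3(BJ)/def2-SVP, comes to 29.6 kcal/mol at B3LYP-D3(BJ)/def2-SVP, 33.3 kcal/mol at M06-2X/6-311+G(d,p), 31.1 kcal/mol at M06-2X/6-31G(d), 33.9 kcal/mol at M06-2X/def2-TZVP and 32.3 kcal/mol at ωB97M-V/def2-TZVP. Go through the shifts against the level of the geometries one by one. Set against B3LYP-D3(BJ)/def2-SVP, M06-2X/6-31G(d)//B3LYP-D3(BJ)/def2-SVP raises the barrier, counted from the separated molecules, by 1.5 kcal/mol; both barriers are in electronic energy in the gas phase. Next, set against B3LYP-D3(BJ)/def2-SVP, M06-2X/6-311+G(d,p)//B3LYP-D3(BJ)/def2-SVP raises the barrier, counted from the separated molecules, by 3.7 kcal/mol; both barriers are in electronic energy in the gas phase. Then, set against B3LYP-D3(BJ)/def2-SVP, M06-2X/def2-TZVP//B3LYP-D3(BJ)/def2-SVP raises the barrier, counted from the separated molecules, by 4.3 kcal/mol; both barriers are in electronic energy in the gas phase.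

Last, the medium. Does a continuum solvent shift the barrier? At B3LYP-D3(BJ)/def2-SVP, in electronic energy, a conductor-like polarizable continuum model of acetonitrile in place of the gas phase moves the barrier, counted from the separated molecules, by 0.6 kcal/mol: the two values count as about the same. With a second model of that solvent, at B3LYP-D3(BJ)/def2-SVP, in electronic energy, the SMD (solvation model based on density) continuum model of acetonitrile in place of the gas phase moves the barrier, counted from the separated molecules, by 0.8 kcal/mol: the two values count as about the same. For the other solvent, at B3LYP-D3(BJ)/def2-SVP, in electronic energy, a conductor-like polarizable continuum model of toluene in place of the gas phase moves the barrier, counted from the separated molecules, by 0.4 kcal/mol: the two values count as about the same. With its second model, at B3LYP-D3(BJ)/def2-SVP, in electronic energy, the SMD (solvation model based on density) continuum model of toluene in place of the gas phase moves the barrier, counted from the separated molecules, by 0.3 kcal/mol: the two values count as about the same.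

Where does the step lead? It ends in `CCOC(=O)C/C=C/B1OCCO1`. The calculation gives a reaction energy that comes to -44.7 kcal/mol between the minima at the two ends of the path, in electronic energy at B3LYP-D3(BJ)/def2-SVP in the gas phase. The path closes with a reaction energy that comes to -43.9 kcal/mol between the minima at the two ends of the path, in electronic energy at ωB97M-V/def2-TZVP//B3LYP-D3(BJ)/def2-SVP in the gas phase.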